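Student: How high is the barrier when these two molecules close up into a ring, and what does the transition state look like?

Let me take you through it the way a forecaster did who saw only the drawn structures. The forecaster thought at once of a cycloaddition in which both new bonds would be made in a single step. It reasoned that the two ends of the alkene should differ. The forecaster argued that the methylene end would be open to attack and would carry the larger share of the alkene's frontier orbital. The substituted carbon, with its ester group and its hydroxymethyl group, was expected to be harder to reach. The forecaster concluded that the carbon-carbon contact should be the tighter of the two at the saddle point, and that the oxygen-carbon contact would still be long there.

On the energy, the forecaster reasoned that the cyano group would make its molecule electron-poor and very reactive. It thought that the ester group would make the alkene electron-poor too, so that some stabilisation by charge transfer should be missing. The forecaster argued that the ring closure would release a great deal of energy, since two pi bonds would be traded for two sigma bonds. The forecaster inferred that the climb should be an easy one, and that the saddle point would come early, with a geometry expected to stay close to that of the reactants.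

Now let us name things before turning to the calculation. In what follows, partner A is `N#C[C:8]#[N+:4][O-:7]`, which bears N4, O7 and C8, and partner B is `[CH2:3]=[C:1](CO)C(=O)OC`, which bears C1 and C3. The drawn structures tell us what has to happen. C8-C3 forms and O7-C1 forms, and the product `COC(=O)[C@:1]1(CO)[CH2:3][C:8](C#N)=[N:4][O:7]1` holds a ring of five atoms as a result. C3-C1 drops to a single bond, and C8-N4 goes from the triple bond of the reactant to the double bond of the ring.

Start with the geometry, and take the carbon-carbon contact. The optimised saddle point has C8-C3 at 2.19 Å at the transition state, and the forecast of 2.15 Å for C8-C3 was 0.04 Å too short, which counts as a hit. For scale, the finished ring shows C8-C3 at 1.51 Å at the product end of the path. The oxygen-carbon contact is next. Here the structure has O7-C1 at 2.46 Å at the transition state. On this distance, the forecast of 2.55 Å for O7-C1 was 0.09 Å too long, which counts as a hit. Once the ring is closed the same pair of atoms is found as O7-C1 at 1.46 Å at the product end of the path.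

Lengths are one way to ask how far the bonds have come; bond orders are another. A word on terms: by bond order is meant the Wiberg bond order in the IAO basis, by charge the IAO charge, at B3LYP-D3(BJ)/def2-SVP. Counted in this way, C8-C3 stands at 29% of its change in bond order at the transition state, and O7-C1 stands at 17% of its change in bond order. Over the pair, on average the two forming bonds stand at 23% of their change in bond order. That brings us to where the saddle point lies along the path: the blind forecast that the transition state would be early holds: the saddle point is early.

The motion at the saddle point is worth a look as well. The structure has a single imaginary frequency of 388i cm-1, and of the stretching of the two forming bonds in the imaginary mode, C8-C3 makes up 76%. The path runs in one stage.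

Your question about the height is left. First the convention: barriers are counted from the complex of the two partners; unless something else is named they are given in electronic energy, in the gas phase, at ωB97M-V/def2-TZVP//B3LYP-D3(BJ)/def2-SVP. One way to take a barrier apart is to ask what each molecule pays to reach its shape at the saddle point and what the two get back from each other. In that bookkeeping, the 17.5 kcal/mol of electronic energy to distort partner A, the 3.6 kcal/mol of electronic energy to distort partner B and the electronic interaction energy of -14.2 kcal/mol between them add up to the barrier of 6.9 kcal/mol in electronic energy above the separated molecules at B3LYP-D3(BJ)/def2-SVP in the gas phase. At the far end of the path, the ring closure comes with a -48.5 kcal/mol reaction energy in electronic energy between the minima at the two ends of the path at ωB97M-V/def2-TZVP//B3LYP-D3(BJ)/def2-SVP in the gas phase. For the climb itself the calculation gives a barrier of 14.5 kcal/mol in electronic energy above the complex of the two partners at ωB97M-V/def2-TZVP//B3LYP-D3(BJ)/def2-SVP in the gas phase. The blind forecast of 12.0 kcal/mol for the barrier in electronic energy above the complex of the two partners at ωB97M-V/def2-TZVP//B3LYP-D3(BJ)/def2-SVP in the gas phase was 2.5 kcal/mol too low.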